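Which bonds have to be made and which have to be broken, by atom label, in the step `C[C:4](/[CH:8]=[C:3](/c1cccc(C#N)c1)[CH:9]=[CH2:7])=[C:2]=O>>C[C:4]1=[CH:8][C:3](c2cccc(C#N)c2)=[CH:9][CH2:7][C:2]1=O`, and where does this step stand among the others of its class?

As drawn, from left to right, this step is a six-electron ring closure of a dienylketene to a cyclohexa-2,4-dienone.

C2-C7 is the one new bond on the product side, and it joins the ketene carbon C2 to the methylene end C7. No bond between two labelled atoms is gone outright: as drawn, none breaks, and every other change is a change of bond order. C2-C4 drops to a single bond. C8-C3 drops to a single bond, and C9-C7 drops to a single bond. C4-C8 rises to a double bond, and C3-C9 rises to a double bond.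

The reactant is an open-chain ketene: the oxygen, C2 and C4 stand in a row of two adjacent double bonds, and the chain runs on from C4 through the diene carbons C8, C3, C9 and C7. The product is a cyclic ketone: the six carbons C2, C4, C8, C3, C9 and C7 form one six-membered ring, with C2 as its carbonyl carbon between C4 and C7.

C4 bears a methyl group. C3 bears a phenyl ring with a cyano group at its meta position. C8 and C9 each bear one hydrogen. C7 bears two hydrogens: it is a methylene end in the reactant and a ring methylene between C9 and C2 in the product.

All energies are electronic energies in the gas phase; the two levels differ in how the energy is computed, not in the structures: the geometries are those of B3LYP-D3(BJ)/def2-SVP; a reaction energy is the difference between the minima at the two ends of the path. From M06-2X/def2-TZVP to ωB97M-V/def2-TZVP this step's reaction energy goes from -31.2 kcal/mol to -33.2 kcal/mol, a shift of -2.0 kcal/mol. Within the class, over 67 counted steps, the median shift is -2.0 kcal/mol and eight of ten fall between -2.4 kcal/mol and -1.8 kcal/mol; this step is among those counted and lies inside that span. With a further step of this class in hand, take 2.0 kcal/mol off the value at M06-2X/def2-TZVP, and the result estimates that step's reaction energy at ωB97M-V/def2-TZVP, usually to within 0.4 kcal/mol, as far as that span reaches from the median; that margin is on the change of level alone. On this step -31.2 kcal/mol less 2.0 kcal/mol gives -33.2 kcal/mol, which is the value computed at ωB97M-V/def2-TZVP to the tenth.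

How often such an estimate holds was counted on some computed cases of the class; for further cases it may hold less often.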